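Question: how does the isopropyl group of `C/[N:8]=[N:2]/[O:3][CH:1](C)C` move from oxygen to nitrogen to give `C/N=[N+](/[O-])C(C)C`, where on the path does the transition state lie, and how high is the barrier?

Start with what the drawn structures show. In the reactant C1 is a carbon that carries two methyl groups and one hydrogen, and it is bonded to O3. O3 is bonded to N2, and N2 is double-bonded to N8, which carries a methyl group. In the product the same carbon sits on N2, which is now drawn with a positive formal charge, while O3 is drawn with a negative one and has N2 as its only neighbour. Two bonds are therefore exchanged: C1-N2 forms and C1-O3 breaks. C1, N2 and O3 make up a three-membered ring at the transition state, and N8 lies outside that ring.

What would one expect from the structures alone? The forecaster reasoned that a carbon with two methyl groups could carry positive charge while its bond to oxygen loosens. It reasoned that the negative charge left behind would spread over the nitrogen and oxygen atoms. The forecaster thought that a simultaneous exchange across so tight an arrangement would be disfavoured, so it expected C1-O3 to change before C1-N2. It pictured a path in two stages, a loosening of the isopropyl group that should be followed by its recombination at nitrogen. For the barrier the forecaster argued that the price would be that of separating charge with only two methyl groups to help, and it guessed a value on that reasoning. The forecaster judged that the long new bond and the pull of a stable product would balance, so that the transition state should be central.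

Now the path itself. Two conventions come beforehand: by bond order is meant the Wiberg bond order in the IAO basis, and what follows is electronic energy at B3LYP-D3(BJ)/def2-SVP in the gas phase wherever nothing else is named, with each barrier counted from the minimum at the reactant end of the path.

On the reactant side of the summit the thing to look at is the distance from C1 to each of its two partners: 25% into the stretch of the path in which the bonds change, the electronic energy at B3LYP-D3(BJ)/def2-SVP in the gas phase stands at 50.2 kcal/mol above the minimum at the reactant end of the path; C1-N2 is 2.17 Å long (bond order 0.05), C1-O3 is 1.91 Å long (0.67).

The top of the path is a 66.1 kcal/mol barrier in electronic energy above the minimum at the reactant end of the path at B3LYP-D3(BJ)/def2-SVP in the gas phase. Beside it, on the same geometry, stands a 69.5 kcal/mol barrier in electronic energy above the minimum at the reactant end of the path at ωB97M-V/def2-TZVP//B3LYP-D3(BJ)/def2-SVP in the gas phase. On the height, the blind forecast of 38.0 kcal/mol for the barrier in electronic energy above the minimum at the reactant end of the path at B3LYP-D3(BJ)/def2-SVP in the gas phase came out 28.1 kcal/mol too low.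

Where does this summit lie? The transition state comes at 47% of the stretch of the path in which the bonds change. The blind forecast that the transition state would be central holds: judged by how far the bond changes have come, the transition state is central.

Which of the two bonds has come further there? In the calculation, C1-O3 is further along than C1-N2 at the transition state. For the whole path, C1-O3 reaches half of its change at 38% of the stretch of the path in which the bonds change, and C1-N2 reaches half of its change at 53% of that stretch. As for the sequence, the blind forecast that C1-O3 would change before C1-N2 along the path has the numbers leaning in its favour: they put C1-O3 ahead, though not by enough on every measure for a firm call.

Near the product end the same two distances are worth reading again: 98% into the stretch of the path in which the bonds change, the electronic energy at B3LYP-D3(BJ)/def2-SVP in the gas phase stands at 27.3 kcal/mol above the minimum at the reactant end of the path; C1-N2 is 1.68 Å long (bond order 0.77), C1-O3 is 2.31 Å long (0.07).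

Regarding the form of the path as a whole, the blind forecast that the path would run in two stages does not hold: the path runs in one stage.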